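Notes on this one, starting from the drawing: `COc1ccc(-c2n[c:9]([C:4](=O)[N:10]3[CH2:1][C@H:3]([CH2:7]CO)[NH:6][CH2:2][CH2:8]3)sc2-c2ccc(OC)cc2)cc1`

Begin at the methoxy group on the far end and walk through its phenyl ring to the thiazole. The neighbouring thiazole carbon carries a second methoxyphenyl ring. Thiazole carbon C9, between the sulfur and the ring nitrogen, holds carbonyl carbon C4, and C4 is bonded to N10 of a piperazine. Going round that ring from N10, we pass C1, C3, N6, C2 and C8, and C8 is bonded back to N10. C3 carries a hydroxyethyl chain that starts at C7, and N6 carries H6. The moving part is the whole ring, C8-C2-N6-C3-C1-N10. The step is a piperazine ring moving out of its chair. No bond forms or breaks, and start and end are drawn alike. Both geometries and energies were produced by the neural network potential OrbMol v2.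

The forecaster read N10 as a flat, amide-type nitrogen held by conjugation with the carbonyl at C4, and N6 as a pyramidal amine. The flattened torsions around N10 and the fewer eclipsing hydrogen pairs made the ring look somewhat easier to distort than a carbocycle. C3 was not adjacent to N10, which suggested that the side chain suffered no strong clash with the amide plane and that the chair held no strain for the ring motion to relieve. With C1 lying between C3 and N10, the carbonyl and thiazole unit seemed likely to feel the flexing only indirectly, leaving the amide conjugated with only a small twist or pyramidalization at N10. The forecaster also allowed for the terminal hydroxyl donating a hydrogen bond to N6, a contact that could largely survive because the chain can rotate. The end form was expected to keep most of the usual torsional penalty, softened by the nitrogens, and the barrier was pictured as a half-chair-like point with eclipsing around C3 and C1.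

In the chair, H6 on N6 is equatorial and C7 on C3 is equatorial. A chair stands at the start and a twist-boat at the end. Gas-phase electronic energy is meant, counted from the starting form, if nothing else is said. The path crosses a 7.4 kcal/mol barrier in electronic energy. The path started from one starting conformer. The guess for the barrier in electronic energy, 10.0 kcal/mol, came out 2.6 kcal/mol too high. The twist-boat then faces a return barrier of 3.6 kcal/mol in electronic energy. The step ends 3.8 kcal/mol above its start in electronic energy. For the end minus the start in electronic energy the forecast came to 5.5 kcal/mol, 1.7 kcal/mol too high. Adding thermal terms, the step asks for 8.3 kcal/mol as the free energy of activation at 298 K (low modes after Grimme). In free energy at 298 K, the end minus the start is 4.7 kcal/mol. The potential stands in for ωB97M-V with def2-TZVPD. In the chair the total of the bond angles around N10 is about 360°, at the top of the barrier 360°, in the twist-boat about 360°. The tilt about C4-N10, counted from flat, measures about 5° at the top of the barrier. The step ends short of the opposite chair, which was not computed.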